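Start with what is drawn. The bromo member starts from the ketene `O=[C:1]=[CH:8]Br` and the fluoro member from the ketene `O=[C:1]=[CH:8]F`. Each carries its halogen on the terminal carbon C8, and the central carbon C1 holds the ketene oxygen. Both ketenes meet the aldehyde `[O:7]=[CH:4]CF`, with a fluoromethyl group on the carbonyl carbon C4. Two bonds form, C8-C4 and C1-O7, while C8-C1 and C4-O7 each drop to a single bond. The drawn products are four-membered lactones, `O=C1O[C@@H](CF)[C@H]1Br` for bromo and `O=C1O[C@@H](CF)[C@H]1F` for fluoro. The one change therefore sits directly on an atom that gains a bond, and the fluoromethyl group sits at the other end of that new bond.

The forecaster reasoned that a halogen on C8 should act in two ways. It expected C8 to turn electron-rich on the way to the ring. It expected a halogen to pull electrons through the sigma framework and make C1 more electrophilic, with fluorine pulling harder than bromine. It reasoned that the compact fluorine lone pairs would repel the charge on C8 more, while bromine should spread that charge better. The forecaster argued that fluorine would sit uncomfortably on a cumulated carbon and that the fluoro reactant would gain more when C8 rehybridized. It expected the large bromine to get in the way of the incoming aldehyde. The forecaster concluded that the fluoro member should reach the transition state more easily, and it expected the lone-pair repulsion to hold the gap down.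

What follows is electronic energy at ωB97M-V/def2-TZVP on geometries from B3LYP-D3(BJ)/def2-SVP in the gas phase wherever nothing else is named, with each barrier counted from the separated molecules. The blind forecast that the fluoro member would have the lower barrier holds: the barrier in electronic energy above the separated molecules at ωB97M-V/def2-TZVP//B3LYP-D3(BJ)/def2-SVP in the gas phase for the fluoro member, 12.6 kcal/mol, is lower than that for the bromo member, 19.4 kcal/mol. As to the size, the blind forecast of 2.5 kcal/mol for the gap by which the fluoro member would lie below the other, both barriers taken in electronic energy above the separated molecules at ωB97M-V/def2-TZVP//B3LYP-D3(BJ)/def2-SVP in the gas phase, came out 4.3 kcal/mol too small. In the calculation, the barrier in electronic energy above the separated molecules at ωB97M-V/def2-TZVP//B3LYP-D3(BJ)/def2-SVP in the gas phase of the bromo member lies 6.8 kcal/mol above that of the fluoro member.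

The halogen stands on C8, and the next bond to ask about is the new one at that atom. C8-C4 at the transition state of the fluoro member, 2.31 Å, is longer than that bond at the transition state of the bromo member, 2.21 Å. By bond order is meant the Wiberg bond order in the IAO basis, by charge the IAO charge, at B3LYP-D3(BJ)/def2-SVP. Turning to C1-O7 and the aldehyde atoms, the two members are about the same in the C1-O7 distance, the charge on C4 and the charge on O7, all at the transition state. On the halogen-bearing carbon, the charge on C8 at the transition state of the bromo member, -0.37 e, is more negative than that at the transition state of the fluoro member, -0.02 e. At the central ketene carbon, the charge on C1 at the transition state of the bromo member, 0.46 e, is more positive than that at the transition state of the fluoro member, 0.42 e.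

How evenly do the two new bonds change in each member? At the transition state of the bromo member, C8-C4 and C1-O7 are about equally far along, and at the transition state of the fluoro member, C1-O7 and C8-C4 are about equally far along. The transition state is early in both members. At the end of the step, with the lactone ring closed, the reaction energy in electronic energy between the separate, relaxed molecules of the two sides at ωB97M-V/def2-TZVP//B3LYP-D3(BJ)/def2-SVP in the gas phase for the fluoro member, -45.2 kcal/mol, is lower than that for the bromo member, -37.0 kcal/mol.

Does the C8-C4 distance at the transition state go along with the barrier here? In this pair the lower barrier in electronic energy above the separated molecules at ωB97M-V/def2-TZVP//B3LYP-D3(BJ)/def2-SVP in the gas phase goes with the longer C8-C4 distance at the transition state.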